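The forecaster's first thought went straight to the allyl group on sulfur and to where it would end up. The step as drawn, left to right: `CC(C)[S@@:5]([CH2:2][CH:6]=[CH2:4])=[N:9]C(=O)C#N>>CC(C)[S:5][N:9](C(=O)C#N)[CH2:4][CH:6]=[CH2:2]`. As drawn, from left to right, this step is a [2,3] rearrangement of an allyl sulfilimine to an N-allyl sulfenamide.

Reading the labels off the left side: S5 carries the isopropyl group, the allyl chain through C2, and a double bond to N9. The chain runs from C2 through C6 to C4, with the double bond between C6 and C4, and C4 is the terminal alkene carbon. N9 bears a carbonyl group, and that carbonyl group bears a cyano group. On the right side C4 sits on N9, C2 is the terminal alkene carbon, and sulfur and nitrogen are joined by a single bond. Bond by bond: C4-N9 forms and C2-S5 breaks, C4-C6 drops to a single bond and C6-C2 rises to a double bond. The isopropyl group and the carbonyl and cyano groups are drawn alike on both sides.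

What would the forecaster make of the group on N9? The forecaster reasoned that this strongly withdrawing group would make N9 a weaker nucleophile and slow the formation of the new bond. The forecaster argued that the same group should also stabilise the negative character building on nitrogen as the sulfur-carbon bond lengthened. The forecaster judged that the electron-poor nitrogen would make the sulfilimine itself less stable, and that this would keep the barrier from climbing, but the premise is mistaken: a withdrawing group on nitrogen stabilises a sulfilimine. From that balance the forecaster inferred a number for the barrier. For the geometry, the breaking C2-S5 should be stretched past its normal length. The forecaster reasoned that swapping a weak carbon-sulfur bond for a stronger carbon-nitrogen bond should make the step strongly exothermic. The forecaster thought that C4-N9 would therefore still be long at the transition state. The forecaster concluded that the transition state would be central.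

Now the calculation, starting from the saddle point itself. The optimised structure has a single imaginary frequency of 227i cm-1. Of the stretching of the two forming and breaking bonds in the imaginary mode, C4-N9 makes up 53%.

Take the bond that breaks. The path opens with C2-S5 at 1.84 Å at the reactant end of the path, and the saddle point has C2-S5 at 2.40 Å at the transition state. The forecast of 2.35 Å for C2-S5 proved 0.05 Å too short, which counts as a hit.

Over to the bond that forms. The optimised saddle point has C4-N9 at 2.33 Å. The forecast of 2.15 Å for C4-N9 proved 0.18 Å too short. The path closes with C4-N9 at 1.48 Å at the product end of the path.

Lengths give one view of the saddle point, and bond orders give another. For those, the charges are IAO charges and the bond orders are of Wiberg's kind, in the IAO basis, at B3LYP-D3(BJ)/def2-SVP. The two bonds that form and break stand at a bond order of 0.23 for C4-N9 at the transition state and a bond order of 0.44 for C2-S5. The two carbon-carbon bonds of the allyl chain stand at a bond order of 1.39 for C6-C2 and a bond order of 1.57 for C4-C6. Set against the ends of the path, C4-N9 stands at 23% of its change in bond order, and C2-S5 stands at 53% of its change in bond order. At the transition state, C2-S5 is further along than C4-N9, and along the path the bonds change in one stage. On average the two forming and breaking bonds stand at 38% of their change in bond order at the transition state. As to the position of the saddle point, the blind forecast that the transition state would be central does not hold: this is an early transition state.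

Charges next, each atom at both points of the path. Sulfur has 0.82 e on S5 at the reactant end of the path and 0.54 e on S5 at the transition state. The carbon leaving sulfur has -0.34 e on C2 at the reactant end of the path and -0.24 e on C2 at the transition state. The carbon reaching nitrogen has -0.25 e on C4 at the reactant end of the path and -0.18 e on C4 at the transition state.

Energies come last in these notes. Here the level is ωB97M-V/def2-TZVP//B3LYP-D3(BJ)/def2-SVP in the gas phase, energies are told in electronic energy and a barrier is measured from the reactant at its lowest located minimum, save where something else is named. From reactant to product the calculation has a reaction energy that comes to -17.4 kcal/mol between the reactant and the product, each at its lowest located minimum, in electronic energy at ωB97M-V/def2-TZVP//B3LYP-D3(BJ)/def2-SVP in the gas phase. The climb to the saddle point comes out as a barrier of 24.9 kcal/mol above the reactant at its lowest located minimum, in electronic energy at ωB97M-V/def2-TZVP//B3LYP-D3(BJ)/def2-SVP in the gas phase. The blind forecast of 23.0 kcal/mol for the barrier in electronic energy above the reactant at its lowest located minimum at ωB97M-V/def2-TZVP//B3LYP-D3(BJ)/def2-SVP in the gas phase proved 1.9 kcal/mol too low, which counts as a hit.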